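Nitrous oxide, `[N-]=[N+]=O`, meets a trisubstituted alkene in both reactions, and one group tells them apart. The methoxymethyl member is drawn as `[N-:8]=[N+:4]=[O:5].COC[CH:2]=[C:3](C)C>>COC[C@@H:2]1[O:5][N:4]=[N:8][C:3]1(C)C`, the cyclopentyl member as `[N-:8]=[N+:4]=[O:5].C[C:3](C)=[CH:2]C1CCCC1>>C[C:3]1(C)[N:8]=[N:4][O:5][C@@H:2]1C1CCCC1`.

C3 carries two methyl groups in each alkene, and C2 carries one hydrogen and the group that varies. The varied group stands directly on a reacting atom, one that takes on a new bond to oxygen. In the methoxymethyl case the atom bonded to C2 is a methylene carbon, and the ether oxygen is bonded to that methylene. In the cyclopentyl case it is a ring carbon with two ring neighbours. Two bonds form, O5-C2 and N8-C3, and C2-C3 and N4-O5 each drop to a single bond. The product is a ring of five atoms, with N4 and N8 joined by a double bond between O5 and C3.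

What should one group do to the barrier? The forecaster reasoned that nitrous oxide is a sluggish dipole and that electron flow from the alkene into it would govern the step. It reasoned that a cyclopentyl group would act as a plain alkyl donor and leave the double bond slightly richer. The forecaster expected the ether oxygen of the methoxymethyl group to pull density inductively from C2 and weaken the alkene as a nucleophile. The forecaster concluded that the cyclopentyl member would have the lower barrier, and it guessed a figure for the gap.

Unless something else is named, an energy here is an electronic energy at ωB97M-V/def2-TZVP on geometries from B3LYP-D3(BJ)/def2-SVP in the gas phase and a barrier is counted from the separated molecules. As to the sign of the effect, the blind forecast that the cyclopentyl member would have the lower barrier holds: the barrier in electronic energy above the separated molecules at ωB97M-V/def2-TZVP//B3LYP-D3(BJ)/def2-SVP in the gas phase for the methoxymethyl member, 29.3 kcal/mol, is higher than that for the cyclopentyl member, 28.2 kcal/mol. The blind forecast of 1.5 kcal/mol for the gap by which the cyclopentyl member would lie below the other, both barriers taken in electronic energy above the separated molecules at ωB97M-V/def2-TZVP//B3LYP-D3(BJ)/def2-SVP in the gas phase, came out 0.4 kcal/mol too large, which counts as a hit. From one member to the other, the barrier in electronic energy above the separated molecules at ωB97M-V/def2-TZVP//B3LYP-D3(BJ)/def2-SVP in the gas phase of the cyclopentyl member lies 1.1 kcal/mol below that of the methoxymethyl member.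

What do the two transition states look like? In each, the reacting atoms form a ring of five atoms. The bond to look at is O5-C2, on the carbon that bears the varied group. The next is N8-C3, on the carbon with the two methyl groups. The bond orders are of Wiberg's kind, in the IAO basis, at B3LYP-D3(BJ)/def2-SVP. For both of these bonds and for the balance between them, the two members are about the same in the mean share of their change in bond order that the two forming bonds have made, the share of its change in bond order that O5-C2 has made, the share of its change in bond order that N8-C3 has made and the synchronicity, all at the transition state.

How far along the path does the saddle point stand? The transition state is early in both members.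

Where does the step end, with the ring closed in each member? The reaction energy in electronic energy between the separate, relaxed molecules of the two sides at ωB97M-V/def2-TZVP//B3LYP-D3(BJ)/def2-SVP in the gas phase for the methoxymethyl member, -15.4 kcal/mol, and that for the cyclopentyl member, -15.3 kcal/mol, are about the same.

One last question concerns the level of the geometries themselves. How far apart do the two barriers stand there? The barrier in electronic energy above the separated molecules at B3LYP-D3(BJ)/def2-SVP in the gas phase for the methoxymethyl member, 23.5 kcal/mol, and that for the cyclopentyl member, 22.6 kcal/mol, are about the same.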